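`C#CC[CH2:6][NH:8][CH:1]=[O:7]`

The ring of atoms in which the bonds change has four members at the saddle point, C6, N8, C1 and O7, and the step is `C#CC[CH2:6][NH:8][CH:1]=[O:7]>>[H]/[N:8]=[CH:1]/[O:7][CH2:6]CC#C`. This step is classed by the bonds that change in it: a carbon-oxygen bond forms, a carbon-nitrogen bond breaks, a carbon-nitrogen single bond becomes a double bond and a carbon-oxygen double bond becomes a single bond; the other members are steps that start from one molecule, taken from two public data sets and computed anew, that share this pattern. The class takes in which changing bonds share an atom and leaves out all else in a structure; in size the members go up to 10 non-hydrogen atoms. Start from the amide end of `C#CC[CH2:6][NH:8][CH:1]=[O:7]`. It is a formamide: C1 bears one hydrogen, a double bond to O7 and a single bond to N8. N8 bears one hydrogen and C6, the methylene carbon that starts the side chain. C6 bears two hydrogens and the next carbon of that chain, a second methylene group, which in turn bears a terminal alkyne, four carbons in all. O7 has one neighbour, C1, and stands three bonds from C6, counted through C1 and N8. Four bonds change. O7-C6 forms and N8-C6 breaks. C1-N8 rises to a double bond, and O7-C1 drops to a single bond. New in `[H]/[N:8]=[CH:1]/[O:7][CH2:6]CC#C` is an imidate unit: O7 bears C1 and C6, with O7 standing at C6 in the place of N8, and N8 bears one hydrogen and its double bond to C1. Both sides hold the same atoms and no formal charge: the two are isomers. In this class one molecule passes through the saddle point; level, geometries and harmonic frequencies: B3LYP-D3(BJ)/def2-SVP; an ideal gas, 298.15 K, 1 atm; barriers count from the minimum at the reactant end of the path. Three terms lead from the electronic barrier to the free energy of activation: zero-point energy, thermal enthalpy, and minus the temperature times the entropy, each as a change. This step has an electronic barrier of 73.7 kcal/mol; in free energy it stands at 72.4 kcal/mol: a correction of -1.3 kcal/mol. -2.3 kcal/mol is the median correction over 111 of the class's steps, and -3.1 kcal/mol to -1.1 kcal/mol holds four in five of them; the step told here lies inside that range. Taking 2.3 kcal/mol off the electronic barrier of each of these steps gave the one in free energy to within 1.2 kcal/mol in at least four cases in five: the margin to keep. Here: 73.7 kcal/mol less 2.3 kcal/mol leaves 71.4 kcal/mol, against 72.4 kcal/mol computed: 1.0 kcal/mol apart, inside the margin.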